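The first partner, `C=C=C`, is a chain of three carbon atoms with two double bonds that share the middle carbon. With labels it reads `C=[C:7]=[CH2:2]`: C7 is that middle carbon, C2 is one methylene end, and the other methylene end stays outside the reaction. The second partner, `[N-:6]=[N+:3]=[NH:4]`, is a chain of three nitrogen atoms. N6 at one end bears the negative formal charge, N3 in the middle bears the positive one, and N4 at the other end carries a hydrogen.

Which bonds have to change to reach `C=[C:7]1[NH:4][N:3]=[N:6][CH2:2]1`? C2-N6 forms and N4-C7 forms. C2-C7 drops to a single bond, and N4-N3 drops to a single bond as well. The unlabelled methylene group keeps its double bond to C7 and ends up outside the new ring, next to the nitrogen that carries the hydrogen.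

What shape does the saddle point have? The reacting atoms C2, C7, N4, N3 and N6 form a ring of five atoms there.

How high is the climb to that saddle point? A convention comes before any energy: the level is B3LYP-D3(BJ)/def2-SVP in the gas phase and the energies are given in electronic energy, unless something else is named; a barrier is counted from the separated molecules. The optimised structures then yield a barrier of 17.7 kcal/mol in electronic energy above the separated molecules at B3LYP-D3(BJ)/def2-SVP in the gas phase.

What does the number become once the same structures are taken to other levels? The nearest in name comes up next, and the calculation finds a barrier of 22.1 kcal/mol in electronic energy above the separated molecules at B3LYP/def2-SVP//B3LYP-D3(BJ)/def2-SVP in the gas phase. Against the starting value, in electronic energy in the gas phase, the change from B3LYP-D3(BJ)/def2-SVP to B3LYP/def2-SVP//B3LYP-D3(BJ)/def2-SVP raises the barrier, counted from the separated molecules, by 4.4 kcal/mol.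

What about a level with another name and another basis set? Here the result is a barrier of 25.2 kcal/mol in electronic energy above the separated molecules at M06-2X/def2-TZVP//B3LYP-D3(BJ)/def2-SVP in the gas phase. Set beside the geometry's own level, in electronic energy in the gas phase, the change from B3LYP-D3(BJ)/def2-SVP to M06-2X/def2-TZVP//B3LYP-D3(BJ)/def2-SVP raises the barrier, counted from the separated molecules, by 7.5 kcal/mol.

One level remains, and for it the single points lead to a barrier of 23.1 kcal/mol in electronic energy above the separated molecules at ωB97M-V/def2-TZVP//B3LYP-D3(BJ)/def2-SVP in the gas phase. As for the shift, in electronic energy in the gas phase, the change from B3LYP-D3(BJ)/def2-SVP to ωB97M-V/def2-TZVP//B3LYP-D3(BJ)/def2-SVP raises the barrier, counted from the separated molecules, by 5.4 kcal/mol.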